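`COC(=O)C[N+:6](=[CH2:4])[O-:3].C1CC1[CH:8]=[CH2:7]`

Student: What does swapping the cyclopropyl group on the alkene for a methoxycarbonyl group do to this cycloaddition?

Tutor: Let us start with what stays the same. Both reactions use the same dipole, `COC(=O)C[N+:6](=[CH2:4])[O-:3]`, with N6 as its middle atom and C4 and O3 as its two ends. Both alkenes have a methylene end, C7, and a second carbon, C8. In each reaction two bonds form, C4-C7 and O3-C8, and a ring of five atoms closes. C4-N6 and C7-C8 each drop to a single bond. Here is the cyclopropyl reaction as drawn: `COC(=O)C[N+:6](=[CH2:4])[O-:3].C1CC1[CH:8]=[CH2:7]>>COC(=O)C[N:6]1[CH2:4][CH2:7][C@@H:8](C2CC2)[O:3]1`. And here is the methoxycarbonyl reaction: `COC(=O)C[N+:6](=[CH2:4])[O-:3].COC(=O)[CH:8]=[CH2:7]>>COC(=O)C[N:6]1[CH2:4][CH2:7][C@@H:8](C(=O)OC)[O:3]1`.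

The one change is the group on C8. That group therefore sits directly on an atom that takes on a new bond, and C7, the atom next to it, takes on the other. This leaves three things open. How high is each barrier? How far has each new bond come at the transition state? What charge sits on the reacting atoms?

Take the barrier to begin with. The level is ωB97M-V/def2-TZVP//B3LYP-D3(BJ)/def2-SVP in the gas phase, the energies are given in electronic energy and a barrier is counted from the separated molecules, unless something else is named. For the two members, going from the cyclopropyl member to the methoxycarbonyl member lowers the barrier in electronic energy above the separated molecules at ωB97M-V/def2-TZVP//B3LYP-D3(BJ)/def2-SVP in the gas phase by 4.2 kcal/mol, from 10.9 kcal/mol to 6.7 kcal/mol. As a second reading of the same pair, the barrier in electronic energy above the separated molecules at B3LYP-D3(BJ)/def2-SVP in the gas phase for the cyclopropyl member, 4.8 kcal/mol, is higher than that for the methoxycarbonyl member, 0.4 kcal/mol.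

Now look at each transition state. The methoxycarbonyl member has an exo, s-cis transition state, and the cyclopropyl member has an exo one. Bond orders are Wiberg bond orders in the IAO basis and charges are IAO charges, at B3LYP-D3(BJ)/def2-SVP. The varied group sits on C8, and the new bond at that atom is O3-C8. Its partner is C4-C7. How far has each of them come? The two members are about the same in the share of its change in bond order that C4-C7 has made, the share of its change in bond order that O3-C8 has made and the charge on C4, all at the transition state. Within the methoxycarbonyl member, at the transition state of the methoxycarbonyl member, C4-C7 is further along than O3-C8. As for the position along the path, the transition state is early in both members.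

Where does each reaction end once the ring has closed? The reaction energy in electronic energy between the separate, relaxed molecules of the two sides at ωB97M-V/def2-TZVP//B3LYP-D3(BJ)/def2-SVP in the gas phase for the methoxycarbonyl member, -35.5 kcal/mol, is higher than that for the cyclopropyl member, -37.5 kcal/mol.

Now return to the transition state and go through the charges atom by atom. At C8, the atom that carries the group, the charge on C8 at the transition state of the cyclopropyl member, -0.07 e, is more positive than that at the transition state of the methoxycarbonyl member, -0.16 e. On O3, the atom bonding to C8, the charge on O3 at the transition state of the cyclopropyl member, -0.46 e, is more negative than that at the transition state of the methoxycarbonyl member, -0.43 e. At C7, the neighbour of C8, the charge on C7 at the transition state of the methoxycarbonyl member, -0.28 e, is more positive than that at the transition state of the cyclopropyl member, -0.33 e.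

Does the charge on C7 go along with the barrier in this pair?

In this pair the lower barrier in electronic energy above the separated molecules at ωB97M-V/def2-TZVP//B3LYP-D3(BJ)/def2-SVP in the gas phase goes with the less negative charge on C7 at the transition state.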